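I start from the drawing: `C[C:1]#[N+:4][CH2-:8].C/[CH:9]=[CH:7]/C1CCC1>>C[C:1]1=[N:4][CH2:8][C@@H:7](C2CCC2)[C@@H:9]1C`. A methyl group sits on C1, and C8 is a bare methylene end. N4 stands between them, with a formal plus charge on N4 and a formal minus charge on C8. On the other partner, C9 carries a methyl group and C7 carries a cyclobutyl group.

The step drawn here, read from left to right, is a 1,3-dipolar cycloaddition of a nitrile ylide to an alkene.

I commit to the bonds. C1-C9 forms. C8-C7 forms. The C9-C7 double bond drops to a single bond, and the C1-N4 triple bond drops to a double bond. The drawn product holds a five-membered ring.

How high should the climb be? The forecaster reasoned that the highest occupied orbital of the dipole would lie very high. It reasoned that the bent dipole would be partly prepared for the new bonds. The alkyl groups on C7 and C9 should offer no low-lying acceptor orbital and should hinder the approach. The methyl group on C1 should hinder the bond to C9 too. The forecaster expected a barrier somewhat above that of the parent dipole with ethylene.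

And the energy of the whole step? The forecaster reasoned that two pi bonds would be traded for two carbon-carbon sigma bonds. One of the two should be the weak pi system of the dipole. The forecaster assumed that the product ring would be a normal one. It expected a negative reaction energy.

Now I need numbers. Unless something else is named, barriers are counted from the separated molecules and given in electronic energy, in the gas phase, at ωB97M-V/def2-TZVP//B3LYP-D3(BJ)/def2-SVP. The calculation gives a barrier of 8.3 kcal/mol in electronic energy above the separated molecules at ωB97M-V/def2-TZVP//B3LYP-D3(BJ)/def2-SVP in the gas phase. On the height of the saddle point, the blind forecast of 9.0 kcal/mol for the barrier in electronic energy above the separated molecules at ωB97M-V/def2-TZVP//B3LYP-D3(BJ)/def2-SVP in the gas phase lies 0.7 kcal/mol over the calculated value and counts as a hit.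

Zero-point energy is my next stop, with a barrier of 9.2 kcal/mol in electronic energy with zero-point energy above the separated molecules at ωB97M-V/def2-TZVP//B3LYP-D3(BJ)/def2-SVP in the gas phase. Enthalpy comes after it, and I note a barrier of 8.8 kcal/mol in enthalpy above the separated molecules at ωB97M-V/def2-TZVP//B3LYP-D3(BJ)/def2-SVP in the gas phase. Now I turn to free energy, where I find a barrier of 21.2 kcal/mol in free energy (harmonic, 1 atm) above the separated molecules at ωB97M-V/def2-TZVP//B3LYP-D3(BJ)/def2-SVP in the gas phase.

Next I change how the soft vibrations are treated. In the treatment after Grimme, each vibration's entropy lies between that of a harmonic oscillator and that of a free rotor, the softer the vibration the closer to the rotor, while zero-point energy and enthalpy stay harmonic. With that treatment I reach a barrier of 21.9 kcal/mol in free energy (low modes after Grimme, 1 atm) above the separated molecules at ωB97M-V/def2-TZVP//B3LYP-D3(BJ)/def2-SVP in the gas phase.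

The standard state is my last switch. I write down a barrier of 19.3 kcal/mol in free energy (harmonic, 1 M) above the separated molecules at ωB97M-V/def2-TZVP//B3LYP-D3(BJ)/def2-SVP in the gas phase. Beside it I write a barrier of 20.0 kcal/mol in free energy (low modes after Grimme, 1 M) above the separated molecules at ωB97M-V/def2-TZVP//B3LYP-D3(BJ)/def2-SVP in the gas phase.

Where does the step lead? I note a reaction energy that comes to -64.7 kcal/mol in electronic energy between the minima at the two ends of the path at B3LYP-D3(BJ)/def2-SVP in the gas phase. I get a reaction energy that comes to -72.9 kcal/mol in electronic energy between the minima at the two ends of the path at ωB97M-V/def2-TZVP//B3LYP-D3(BJ)/def2-SVP in the gas phase. I also have a reaction energy that comes to -77.4 kcal/mol in electronic energy between the separate, relaxed molecules of the two sides at ωB97M-V/def2-TZVP//B3LYP-D3(BJ)/def2-SVP in the gas phase. The blind forecast of -56.0 kcal/mol for the reaction energy in electronic energy between the separate, relaxed molecules of the two sides at ωB97M-V/def2-TZVP//B3LYP-D3(BJ)/def2-SVP in the gas phase lies 21.4 kcal/mol over the calculated value.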